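Two open chains are drawn, `[CH2:2]=[CH:1]/[CH:7]=[CH:5]\[CH:11]=[CH:10]/[CH2:3]c1ccc(F)cc1` and `[CH2:2]=[CH:1]/[CH:7]=[CH:5]\[CH:11]=[CH:10]/[CH2:3]C(F)(F)F`. Each has a saturated carbon, C3, at one end and a methylene end, C2, at the other, with C10, C11, C5, C7 and C1 between them. H3-C3 breaks, H3-C2 forms, and the three double bonds shift one position along the chain. The group that varies sits directly on C3, the atom that gives up H3: a 4-fluorophenyl ring in one member, a trifluoromethyl group in the other.

Which member should have the lower barrier? The forecaster reasoned that C3 would turn planar and conjugated on the way to the transition state. It expected the ring to overlap with the developing p orbital on C3 and to stabilise the transition state by conjugation. The trifluoromethyl group would have no pi system to offer, and the forecaster thought that its pull through the sigma framework would give C3 no help. The forecaster concluded that the 4-fluorophenyl member would have the lower barrier, and it guessed a figure for the gap.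

Unless something else is named, an energy here is an electronic energy at ωB97M-V/def2-TZVP on geometries from B3LYP-D3(BJ)/def2-SVP in the gas phase, and a barrier is counted from the reactant at its lowest located minimum. The blind forecast that the 4-fluorophenyl member would have the lower barrier holds: the barrier in electronic energy above the reactant at its lowest located minimum at ωB97M-V/def2-TZVP//B3LYP-D3(BJ)/def2-SVP in the gas phase for the trifluoromethyl member, 28.1 kcal/mol, is higher than that for the 4-fluorophenyl member, 25.2 kcal/mol. On the size of the gap, the blind forecast of 3.0 kcal/mol for the gap by which the 4-fluorophenyl member would lie below the other, both barriers taken in electronic energy above the reactant at its lowest located minimum at ωB97M-V/def2-TZVP//B3LYP-D3(BJ)/def2-SVP in the gas phase, came out 0.1 kcal/mol too large, which counts as a hit. In the calculation, the barrier in electronic energy above the reactant at its lowest located minimum at ωB97M-V/def2-TZVP//B3LYP-D3(BJ)/def2-SVP in the gas phase of the trifluoromethyl member lies 2.9 kcal/mol above that of the 4-fluorophenyl member.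

What do the two transition states look like? The charges are IAO charges and the bond orders are of Wiberg's kind, in the IAO basis, at B3LYP-D3(BJ)/def2-SVP. The group stands on C3. The first bond to ask about is therefore the one that breaks there, H3-C3. H3-C3 at the transition state of the 4-fluorophenyl member, 1.33 Å, is shorter than that bond at the transition state of the trifluoromethyl member, 1.38 Å.

The other end of the chain comes next, where H3-C2 forms. H3-C2 at the transition state of the 4-fluorophenyl member, 1.41 Å, is longer than that bond at the transition state of the trifluoromethyl member, 1.36 Å.

How do the two bonds stand within each member? H3-C3 and H3-C2 are about equally far along at the transition state of the 4-fluorophenyl member, and at the transition state of the trifluoromethyl member, H3-C3 and H3-C2 are about equally far along. The transition state is central in both members.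

C3 bears the group, and its charge comes next. The charge on C3 at the transition state of the trifluoromethyl member, -0.25 e, is more negative than that at the transition state of the 4-fluorophenyl member, -0.19 e. The two members are about the same in the charge on H3 and the charge on C2, all at the transition state.

Where does the step end? The reaction energy in electronic energy between the separate, relaxed molecules of the two sides at ωB97M-V/def2-TZVP//B3LYP-D3(BJ)/def2-SVP in the gas phase for the trifluoromethyl member, -0.2 kcal/mol, is higher than that for the 4-fluorophenyl member, -4.7 kcal/mol.

A second pair of barriers comes from the method that made the geometries. The barrier in electronic energy above the reactant at its lowest located minimum at B3LYP-D3(BJ)/def2-SVP in the gas phase for the trifluoromethyl member, 21.2 kcal/mol, is higher than that for the 4-fluorophenyl member, 18.2 kcal/mol.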